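How far along its path does the saddle point lie when this open chain closes to a ring, and does the step go with others of its class?

The bonds to be made and broken are named by the labels in `CC/[N:2]=[CH:1]/[CH:5]=[N+:7]=[N-:6]>>CC[n:2]1[cH:1][cH:5][n:7][n:6]1`.

As drawn, from left to right, this step is a ring closure of an alpha-diazoimine to a 1,2,3-triazole.

Keep your finger on the labels as we go. One bond forms, N2-N6, and it joins the two ends of the five-atom chain N2, C1, C5, N7, N6. No bond breaks outright in the drawing.

Now walk along the reactant from the left. An ethyl group sits on N2, and it is the one substituent other than hydrogen anywhere on the chain. Its methylene end is the neighbour of N2 outside the chain. N2 carries a double bond to C1. C1 bears one hydrogen and a single bond to C5. C5 bears one hydrogen as well and a double bond to N7. N7 is double-bonded to N6, the terminal atom of the chain. Neither N7 nor N6 carries a substituent. The drawing puts a formal positive charge on N7 and a formal negative charge on N6: that end of the chain is the diazo group, and the other end is the imine with its ethyl group.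

Next, the product. It has a five-membered ring of three nitrogens and two carbons. Going round from the nitrogen with the ethyl group, the atoms are N2, N6, N7, C5 and C1, and C1 is bonded back to N2. The ethyl group stays on N2, and C1 and C5 each keep their hydrogen. The product is drawn with no formal charges.

Write that ring with localised bonds and the rest of the change can be read. N2-C1 and C5-N7 drop to single bonds, and C1-C5 rises to a double bond, in the same step. N7-N6 is double in that writing, as it is in the reactant.

The calculation followed the path from the saddle point down to both ends, the reactant and the product.

A bond's progress is the share made of its change in Wiberg bond order from end to end of the path; the energies, electronic, in the gas phase, at B3LYP-D3(BJ)/def2-SVP, count from the minimum at the reactant end of the path. 7.7 kcal/mol is the barrier, -22.7 kcal/mol the reaction energy. The saddle point in numbers: N2-N6 2.27 Å (bond order 0.32). There the forming bond has come 21% of its way; in its class, 54 steps computed alike, the median is 20% and eight of ten lie between 16% and 23%: this step lies inside that span. Cut in two at their median reaction energy, -22.4 kcal/mol, these steps part so: the more downhill half has its saddle points at a median of 19%, the other half at 21%: in this class the bonds have come less far at the saddle points of the more downhill steps; this step is of the more downhill half. Over 87 classes computed alike the classes' saddle points lie at a median of 27% in the most downhill third of the classes, by their median reaction energies (-107.9 kcal/mol to -31.5 kcal/mol), of 39% in the middle third and of 51% in the third at the uphill end (-9.5 kcal/mol to +39.7 kcal/mol); this step's class, at -22.4 kcal/mol, stands in the middle third; for related steps textbooks know this direction, the more downhill the earlier the saddle point, as the Hammond postulate. In this step's class the bonds have come within 4 points of the class's median in eight of ten or more of the steps: so much to allow for on a next step of the class; less far the more downhill that next step is.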